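Both reactions start from the same three-atom unit, `[CH:4]#[N+:3][CH2-:7]`, in which N3 stands between C4 and the methylene end C7. Its partner is a terminal alkene: `N#CC[CH:5]=[CH2:6]` in the cyanomethyl member and `C=CC[CH:5]=[CH2:6]` in the allyl member. C6 is a bare methylene end and bears no group. C5 bears one hydrogen and the substituent that varies. Each substituent is joined to C5 through a methylene carbon, and behind that carbon stands a cyano group in the cyanomethyl member and a vinyl group in the allyl member. The change therefore sits on an atom that gains a bond, and the part that differs is separated from C5 by that methylene.

The two reactions as drawn are `[CH:4]#[N+:3][CH2-:7].N#CC[CH:5]=[CH2:6]>>N#CC[C@H:5]1[CH:4]=[N:3][CH2:7][CH2:6]1` and `[CH:4]#[N+:3][CH2-:7].C=CC[CH:5]=[CH2:6]>>C=CC[C@H:5]1[CH:4]=[N:3][CH2:7][CH2:6]1`. C4-C5 forms, C7-C6 forms, N3-C4 drops from a triple to a double bond, and C5-C6 drops to a single bond. The product `N#CC[C@H]1C=NCC1` holds a five-membered ring, and so does `C=CC[C@H]1C=NCC1`.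

The forecaster reasoned that neither group would be conjugated with the reacting double bond. The forecaster reasoned that only an inductive pull through the saturated carbon would remain. The forecaster thought that the cyano group would lower the empty orbital of the alkene and make C5 and C6 more open to attack by the three-atom unit. The vinyl group was thought to be about neutral by comparison. The forecaster expected the cyanomethyl member to have the lower barrier. The forecaster reasoned that the methylene would insulate the alkene from the group, and it guessed a figure for the gap.

Unless something else is named, an energy here is an electronic energy at ωB97M-V/def2-TZVP on geometries from B3LYP-D3(BJ)/def2-SVP in the gas phase and a barrier is counted from the separated molecules. The blind forecast that the cyanomethyl member would have the lower barrier holds: the barrier in electronic energy above the separated molecules at ωB97M-V/def2-TZVP//B3LYP-D3(BJ)/def2-SVP in the gas phase for the allyl member, 8.2 kcal/mol, is higher than that for the cyanomethyl member, 5.0 kcal/mol. On the size of the gap, the blind forecast of 1.3 kcal/mol for the gap by which the cyanomethyl member would lie below the other, both barriers taken in electronic energy above the separated molecules at ωB97M-V/def2-TZVP//B3LYP-D3(BJ)/def2-SVP in the gas phase, came out 1.9 kcal/mol too small, which counts as a hit. Set side by side, the barrier in electronic energy above the separated molecules at ωB97M-V/def2-TZVP//B3LYP-D3(BJ)/def2-SVP in the gas phase of the allyl member lies 3.2 kcal/mol above that of the cyanomethyl member.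

The charges are IAO charges and the bond orders are of Wiberg's kind, in the IAO basis, at B3LYP-D3(BJ)/def2-SVP. The varied group stands on C5. The bond to ask about now is C4-C5, and then C7-C6. How far has each of them come at the transition state, and what charge sits on the carbons that react? The two members are about the same in the share of its change in bond order that C4-C5 has made, the share of its change in bond order that C7-C6 has made, the charge on C4, the charge on C7, the charge on C5 and the charge on C6, all at the transition state. Within the cyanomethyl member, at the transition state of the cyanomethyl member, C7-C6 and C4-C5 are about equally far along. At the transition state of the allyl member, C7-C6 and C4-C5 are about equally far along. As for the place of the saddle point on the path, the transition state is early in both members.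

The step ends in the two ring products, and the reaction energy in electronic energy between the separate, relaxed molecules of the two sides at ωB97M-V/def2-TZVP//B3LYP-D3(BJ)/def2-SVP in the gas phase for the cyanomethyl member, -76.2 kcal/mol, and that for the allyl member, -76.4 kcal/mol, are about the same. A second pair of barriers comes from the method used for the geometries: the barrier in electronic energy above the separated molecules at B3LYP-D3(BJ)/def2-SVP in the gas phase for the allyl member, 5.5 kcal/mol, is higher than that for the cyanomethyl member, 2.4 kcal/mol.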